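How high is the climb for this ring to give up its sulfur? The step as drawn is `C[C:1]1(C)[C:5](c2ccc(Cl)cc2)=[CH:8][CH2:2][S:6]1(=O)=O>>C[C:1](C)=[C:5](c1ccc(Cl)cc1)[CH:8]=[CH2:2].O=[S:6]=O`.

The step drawn here, read from left to right, is a cheletropic loss of sulfur dioxide from a 3-sulfolene to a diene.

Start with what the drawing shows. The reactant is a five-membered ring with one sulfur atom, and that sulfur carries two oxygens. Going round the ring from S6, we meet C1, then C5, then C8, then C2, and C2 closes back onto S6. C1 carries two methyl groups. C5 carries a chlorophenyl group and is double-bonded to C8, which has one hydrogen. C2 is a plain methylene end.

Two bonds have to break, C1-S6 and C2-S6, and the sulfur leaves with both its oxygens. The carbon chain left behind has to reorganise as well. C1-C5 rises to a double bond, C8-C2 rises to a double bond, and C5-C8 drops to a single bond.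

The two ends of the carbon chain are plainly different: one carbon has two methyl groups and sits next to the aryl-bearing carbon, while the other has two hydrogens. Does that uneven substitution leave a mark on the two sulfur bonds at the top of the path?

To begin with, the optimised structure has C1-S6 measuring 1.89 Å at the reactant end of the path and C2-S6 measuring 1.83 Å. Moving along the path, the calculation finds C1-S6 at 2.29 Å and C2-S6 at 2.39 Å at the transition state.

Length is one measure, and the bonding itself is another. For that, by bond order is meant the Wiberg bond order in the IAO basis, by charge the IAO charge, at B3LYP-D3(BJ)/def2-SVP. The bond order of C1-S6 at the transition state, 0.34, and that of C2-S6, 0.31, are about the same. How far along is the step as a whole? On average the two breaking bonds stand at 57% of their change in bond order at the transition state, and the saddle point is central. Along the path the bonds change in one stage.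

What is the carbon chain doing at this point? The structure carries a bond order of 1.26 for C1-C5 at the transition state, a bond order of 1.41 for C8-C2 and a bond order of 1.46 for C5-C8.

Which way does electron density run as the sulfur lets go? The sulfur atom shows S6 with a charge of 1.88 e at the reactant end of the path and S6 with a charge of 1.48 e at the transition state. The substituted carbon end shows C1 with a charge of -0.12 e at the reactant end of the path and C1 with a charge of -0.01 e at the transition state. The methylene end shows C2 with a charge of -0.44 e at the reactant end of the path and C2 with a charge of -0.32 e at the transition state.

Now for the height asked about at the start. Here the level is ωB97M-V/def2-TZVP//B3LYP-D3(BJ)/def2-SVP in the gas phase, energies are told in electronic energy and a barrier is measured from the reactant at its lowest located minimum, save where something else is named. The climb comes out as a barrier that comes to 35.4 kcal/mol in electronic energy above the reactant at its lowest located minimum at ωB97M-V/def2-TZVP//B3LYP-D3(BJ)/def2-SVP in the gas phase.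

And where does the step end, once the two products have parted? The calculation closes the step with an 18.8 kcal/mol reaction energy in electronic energy between the separate, relaxed molecules of the two sides at ωB97M-V/def2-TZVP//B3LYP-D3(BJ)/def2-SVP in the gas phase.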